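I start with the drawing: `COC(=O)[N-:5]/[N+:1](C)=[N:6]/C.N#CC[C:9]#[CH:3]>>COC(=O)[N:5]1[N:1](C)[N:6](C)[CH:3]=[C:9]1CC#N`. N5 carries the ester group and a formal negative charge. N1 sits next to it, with a methyl group and a formal positive charge. N6 carries a methyl group too. C3 is the alkyne end that bears the hydrogen. C9 is the other alkyne carbon and carries the cyanomethyl group. N6-C3 and N5-C9 are the two new bonds. The product has a five-membered ring, with three nitrogens in a row and two carbons.

The step drawn here, read from left to right, is a 1,3-dipolar cycloaddition of an azimine to an alkyne.

What should the climb cost? The forecaster thought the azimine a reactive dipole. It reasoned that the cyanomethyl group would leave the triple bond a little electron-poor, which should suit this dipole. It also reasoned that the ester conjugation and the bending of the alkyne would raise the barrier. The forecaster expected the reaction to release energy because two pi bonds would be traded for two new sigma bonds. It argued that the charge separation of the dipole would be discharged as well. It reasoned that the adjacent nitrogen lone pairs and weak nitrogen-nitrogen bonds would work against that.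

Now I commit to one convention. Unless the sentence names something else, read every energy as electronic energy at ωB97M-V/def2-TZVP on geometries from B3LYP-D3(BJ)/def2-SVP in the gas phase and every barrier as measured from the separated molecules.

I take the saddle point first. The calculation gives a barrier of 11.8 kcal/mol at ωB97M-V/def2-TZVP//B3LYP-D3(BJ)/def2-SVP in the gas phase, in electronic energy, above the separated molecules. The blind forecast of 13.0 kcal/mol for the barrier in electronic energy above the separated molecules at ωB97M-V/def2-TZVP//B3LYP-D3(BJ)/def2-SVP in the gas phase came out 1.2 kcal/mol too high, which counts as a hit.

Where does the count start? I move the zero to the complex. The same saddle point then has a barrier of 18.9 kcal/mol at ωB97M-V/def2-TZVP//B3LYP-D3(BJ)/def2-SVP in the gas phase, in electronic energy, above the complex of the two partners. Next I compare the two zeros at the level of the geometries. Counted from the complex of the two partners the barrier in electronic energy at B3LYP-D3(BJ)/def2-SVP in the gas phase is 10.0 kcal/mol higher than counted from the separated molecules. One caution: in a basis of this size each partner borrows the other's basis functions once the two are close, which lowers the complex and the transition state by a few kcal/mol against the separated molecules (basis-set superposition).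

Now I keep the structures and change the method. In the calculation, level after level on the same structures (the saddle point and the minima on both sides, from B3LYP-D3(BJ)/def2-SVP), the barrier in electronic energy above the separated molecules in the gas phase reads 4.7 kcal/mol at B3LYP-D3(BJ)/def2-SVP, 4.4 kcal/mol at B3LYP-D3(BJ)/6-31G(d), 8.1 kcal/mol at ωB97X-D/def2-SVP, 13.8 kcal/mol at ωB97X-D/def2-TZVP and 11.8 kcal/mol at ωB97M-V/def2-TZVP. I set each against the level of the geometries. I swap the basis. In electronic energy in the gas phase, the change from B3LYP-D3(BJ)/def2-SVP to B3LYP-D3(BJ)/6-31G(d)//B3LYP-D3(BJ)/def2-SVP moves the barrier, counted from the separated molecules, by 0.3 kcal/mol: the two values count as about the same. I swap the functional. In electronic energy in the gas phase, the change from B3LYP-D3(BJ)/def2-SVP to ωB97X-D/def2-SVP//B3LYP-D3(BJ)/def2-SVP raises the barrier, counted from the separated molecules, by 3.4 kcal/mol. Then I swap both. In electronic energy in the gas phase, the change from B3LYP-D3(BJ)/def2-SVP to ωB97X-D/def2-TZVP//B3LYP-D3(BJ)/def2-SVP raises the barrier, counted from the separated molecules, by 9.1 kcal/mol.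

Last comes the medium, with two solvents and two models each. The barrier, counted from the separated molecules, rises by 3.4 kcal/mol on the way from the gas phase into a conductor-like polarizable continuum model of toluene, at B3LYP-D3(BJ)/def2-SVP, in electronic energy. The barrier, counted from the separated molecules, rises by 2.3 kcal/mol on the way from the gas phase into the SMD (solvation model based on density) continuum model of toluene, at B3LYP-D3(BJ)/def2-SVP, in electronic energy. Now the other solvent. The barrier, counted from the separated molecules, rises by 6.2 kcal/mol on the way from the gas phase into a conductor-like polarizable continuum model of acetonitrile, at B3LYP-D3(BJ)/def2-SVP, in electronic energy. The barrier, counted from the separated molecules, rises by 5.4 kcal/mol on the way from the gas phase into the SMD (solvation model based on density) continuum model of acetonitrile, at B3LYP-D3(BJ)/def2-SVP, in electronic energy.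

Where does the step lead? The step has a -67.7 kcal/mol reaction energy at ωB97M-V/def2-TZVP//B3LYP-D3(BJ)/def2-SVP in the gas phase, in electronic energy, between the separate, relaxed molecules of the two sides. The blind forecast of -42.0 kcal/mol for the reaction energy in electronic energy between the separate, relaxed molecules of the two sides at ωB97M-V/def2-TZVP//B3LYP-D3(BJ)/def2-SVP in the gas phase came out 25.7 kcal/mol too high. The path has a -53.7 kcal/mol reaction energy at ωB97M-V/def2-TZVP//B3LYP-D3(BJ)/def2-SVP in the gas phase, in electronic energy, between the minima at the two ends of the path. The geometry's own method shows a -53.1 kcal/mol reaction energy at B3LYP-D3(BJ)/def2-SVP in the gas phase, in electronic energy, between the minima at the two ends of the path.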